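The forecaster had the drawn structures in front of it, the bonds that change, the method of the calculation and the question asked. It had no energy, no length and no charge from that calculation.

The reaction as drawn is `COC[N:3]=[N+:4]=[N-:6].CC(C)[C:5](C)=[CH2:7]>>COC[N:3]1[N:4]=[N:6][C@@:5](C)(C(C)C)[CH2:7]1`.

As drawn, from left to right, this step is a 1,3-dipolar cycloaddition of an azide to an alkene.

Partner A is `COC[N:3]=[N+:4]=[N-:6]`, which bears N3, N4 and N6, and partner B is `[CH2:7]=[C:5](C)C(C)C`, which bears C5 and C7.

What can be read off the drawing? N3 carries the methoxymethyl group, and N6 is the bare end of the azide chain. C7 is the methylene end of the alkene, and C5 carries a methyl group and an isopropyl group. The drawing joins N3 to C7 and N6 to C5, so two bonds form and a ring of five atoms closes, made of N3, N4, N6, C5 and C7. N3-N4 drops to a single bond. C7-C5 drops to a single bond.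

How high should the barrier be? The forecaster reasoned that no strong electronic bias would activate either partner. It expected only weak frontier orbital overlap to drive the step. It also expected extra cost from the two groups on C5 and from the loss of the linear conjugation of the azide. The forecaster concluded that these costs were enough to name a definite figure.

What should the forming bonds look like? The forecaster reasoned that N3-C7 would be the shorter forming bond since N3 and C7 would meet without penalty. It expected N6-C5 to stay longer because of the two groups on C5.

And what sort of transition state should this be? The azide should be clearly bent and the alkene pyramidalised while both bonds should still be long, and the forecaster judged the transition state central.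

Now the calculation, and first the geometry of the saddle point. The optimised structure has an N3-C7 distance of 2.16 Å at the transition state. The forecast of 2.15 Å for N3-C7 came out 0.01 Å too short, which counts as a hit. For the other forming bond the calculation has an N6-C5 distance of 2.15 Å. The forecast of 2.35 Å for N6-C5 came out 0.20 Å too long. N3-C7 at the transition state, 2.16 Å, and N6-C5, 2.15 Å, are about the same. The finished ring has an N3-C7 distance of 1.46 Å at the product end of the path and an N6-C5 distance of 1.50 Å.

How far have the bonds come at the saddle point? The charges are IAO charges and the bond orders are of Wiberg's kind, in the IAO basis, at B3LYP-D3(BJ)/def2-SVP. The two forming bonds carry an N3-C7 bond order of 0.33 at the transition state and an N6-C5 bond order of 0.34. Inside the partners there stand an N3-N4 bond order of 1.42, a C7-C5 bond order of 1.52 and an N4-N6 bond order of 2.08. N3-C7 has covered 33% of the way to its product bond order, and N6-C5 has covered 35% of the way to its product bond order. The two forming bonds have made 34% of their change in bond order on average. The blind forecast that the transition state would be central does not hold: this is an early transition state.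

Does charge pass between the partners on the way up? Partner A has taken up 0.08 e of charge at the transition state, and partner B has given up 0.08 e of charge at the transition state. The substituted end of the azide shows N3 with a charge of -0.32 e at the reactant end of the path and then N3 with a charge of -0.23 e at the transition state. The methylene end of the alkene shows C7 with a charge of -0.33 e at the reactant end of the path and then C7 with a charge of -0.25 e at the transition state.

Which pair of frontier orbitals stands closer in energy? Partner A has the HOMO of partner A at -7.3 eV at B3LYP-D3(BJ)/def2-SVP and the LUMO of partner A at -0.8 eV at B3LYP-D3(BJ)/def2-SVP. Partner B has the HOMO of partner B at -6.7 eV at B3LYP-D3(BJ)/def2-SVP and the LUMO of partner B at 0.5 eV at B3LYP-D3(BJ)/def2-SVP. The gap from the HOMO of partner A to the LUMO of partner B at B3LYP-D3(BJ)/def2-SVP, 7.8 eV, is larger than the gap from the HOMO of partner B to the LUMO of partner A at B3LYP-D3(BJ)/def2-SVP, 5.9 eV.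

What remains is the energy of the path. Energies are given in electronic energy with zero-point energy at ωB97M-V/def2-TZVP//B3LYP-D3(BJ)/def2-SVP in the gas phase and a barrier is counted from the separated molecules, unless something else is named. The path has a single stage. The electronic distortion energy of partner B at B3LYP-D3(BJ)/def2-SVP in the gas phase, 8.1 kcal/mol, is smaller than that of partner A, 22.3 kcal/mol. The 22.3 kcal/mol of electronic energy to distort partner A, the 8.1 kcal/mol of electronic energy to distort partner B and the electronic interaction energy of -16.3 kcal/mol between them add up to the barrier of 14.1 kcal/mol in electronic energy above the separated molecules at B3LYP-D3(BJ)/def2-SVP in the gas phase. The step as a whole has a -29.5 kcal/mol reaction energy between the separate, relaxed molecules of the two sides, in electronic energy with zero-point energy at ωB97M-V/def2-TZVP//B3LYP-D3(BJ)/def2-SVP in the gas phase.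

And how high is the climb itself? The calculation gives a 22.0 kcal/mol barrier above the separated molecules, in electronic energy with zero-point energy at ωB97M-V/def2-TZVP//B3LYP-D3(BJ)/def2-SVP in the gas phase. The blind forecast of 23.0 kcal/mol for the barrier in electronic energy with zero-point energy above the separated molecules at ωB97M-V/def2-TZVP//B3LYP-D3(BJ)/def2-SVP in the gas phase came out 1.0 kcal/mol too high, which counts as a hit.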